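`O[C@@:6]12C[O:5][C@@H:1]1C2>>O[C@@H:6]1C[O+:5]=[C-:1]C1` is the first reaction of this discussion. Its drawing has C6-H1 form, while C1-H1 and C6-C1 break. `O[CH2:2][O:11][N:4]=[O:8]>>O[CH2:2][N+:4](=[O:8])[O-:11]` is the second reaction, and here C2-N4 forms while C2-O11 breaks. Two bonds break in the opening drawing and one in the other, and one bond forms in each. Each of these bonds has its place in a structure, and the structures come next.

The reactant of the first reaction is `O[C@@:6]12C[O:5][C@@H:1]1C2`. It is a fused bicycle: a three-membered ring of carbon atoms and a four-membered ring of three carbons and one oxygen share one carbon-carbon bond. That shared bond is C6-C1, and it breaks. C6 is a bridgehead carbon and bears the hydroxyl group. C1 is the other bridgehead and bears H1 and O5. A methylene group links C6 to O5, and a second methylene group bridges C6 and C1. The hydrogens of this reactant sit on the hydroxyl oxygen, on the methylene carbons and on C1, and H1 alone among them stands at a bond that forms or breaks. H1 passes from C1 to C6, two atoms bonded to each other in the reactant. C6-C1 is lost in the same step, and the two rings become one. The product is `O[C@@H:6]1C[O+:5]=[C-:1]C1`. Its drawing holds a five-membered ring of four carbons and one oxygen. C6 carries the former H1 beside the hydroxyl group. C1-O5 rises to a double bond as drawn. C1 has no hydrogen left, and its remaining partners are O5 and the methylene group that bridged it to C6. O5 carries a formal positive charge and C1 a formal negative charge.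

The second reaction starts from `O[CH2:2][O:11][N:4]=[O:8]`. This is a nitrite: a hydroxymethyl group, with C2 as its carbon, is joined through O11 to N4, and O8 stands on N4. The product is `O[CH2:2][N+:4](=[O:8])[O-:11]`. There C2 is bonded directly to N4, and N4, O8 and O11 make up a nitro group. N4 carries a formal positive charge and O11 a formal negative charge. On both sides O8 is drawn double-bonded to N4 and O11 single-bonded to N4. The hydroxyl group stays on C2, and the hydrogens of this reactant sit on C2 and on the hydroxyl oxygen, at no bond that forms or breaks.

Each drawing moves one atom between two atoms that are bonded to each other in the reactant. In the first reaction that atom is a hydrogen, and in the second reaction it is a carbon with its substituents. Each reactant is drawn without formal charges, and each product with a pair of opposite formal charges on neighbouring atoms. Each also holds a hydroxyl group whose own bonds are untouched. The contrasts lie in the skeletons. The first reaction's reactant holds two rings and its product one, while the second reaction's drawings hold no ring. Nitrogen stands in the second reaction alone. Among the bonds between heavy atoms, the one that breaks is carbon-carbon in the first reaction and carbon-oxygen in the second. Much else in the two drawings differs as well. Drawn side by side, one or more of the bonds that form or break in the first reaction end at a hydrogen atom, in the second reaction none does; both start from one molecule and end as one; the two are paired because their electronic barriers lie within 5.0 kcal/mol, their heavy atoms within three, they share no molecule and are not of one class.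

The level is ωB97M-V/def2-TZVP on geometries from B3LYP-D3(BJ)/def2-SVP in the gas phase throughout; each barrier is counted from the minimum at the reactant end of the path. Temperature 298.15 K; zero-point and thermal terms from a frequency calculation at B3LYP-D3(BJ)/def2-SVP. The first reaction's barrier in kcal/mol: electronic energy 55.6; with zero-point energy 52.7; enthalpy 52.6; free energy (harmonic, 1 atm) 52.8; free energy (low modes after Grimme, 1 M) 52.8. For the second reaction, in kcal/mol: 58.3 in electronic energy, 56.9 with zero-point energy, 56.9 as an enthalpy, 56.6 as a free energy (harmonic, 1 atm), 56.7 as a free energy (low modes after Grimme, 1 M). From 1 atm to 1 M neither free-energy barrier moves: in each reaction one species becomes one saddle point. What is left of the last step once the standard state is set aside, 0.0 in the first reaction and +0.1 kcal/mol in the second, is the low modes' treatment after Grimme.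

The second reaction's barrier is the higher in both: by 2.7 kcal/mol in electronic energy and by 3.9 kcal/mol in free energy (low modes after Grimme, 1 M), a gap wider by 1.2 kcal/mol. Zero-point energy changes the first reaction's barrier less the second's by -1.5, the step to enthalpy by -0.1, the step to free energy by +0.5 and the last step by -0.1 kcal/mol; a plus raises the first reaction's barrier against the second's. Of the four steps zero-point energy moves the gap most; in 74 of every 100 pairs of this kind (a hydrogen at the changing bonds in one reaction alone; both from one molecule to one) chosen as this one is, computed alike, in which one step leads at all, the same step leads. Adding zero-point energy moves the first reaction's barrier by -2.9 and the second reaction's by -1.4 kcal/mol: the first reaction's step is the lower.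

C1-H1 sits on the bridgehead carbon that bears O5, at the junction of the two rings in the reactant as drawn. The drawings show six bonds to hydrogen at the start of the first reaction and three at the start of the second. Above 2,500 cm-1 the first reaction has six modes in the reactant and five at the saddle point, the second three and three; in both the first count equals the number of bonds to hydrogen atoms; in the first reaction one bond to hydrogen breaks, C1-H1, and one such mode is missing at the saddle point; in the second reaction none breaks and none is missing. Of the two zero-point steps the modes above 2,500 cm-1 give -4.7 in the first reaction and +0.4 kcal/mol in the second, the lower in the first reaction; all other modes together give +1.8 in the first and -1.8 kcal/mol in the second. In this pair, as in 79 of 100 of its kind, the lower zero-point step is that of the reaction with a hydrogen among the atoms whose bonds form or break; here every pair of the kind is counted, whichever step leads, and only the two zero-point steps are compared. In the first reaction one stretch of a bond to hydrogen, a mode above 2,500 cm-1, is there in the reactant and not at the saddle point: that of the bond that breaks; its zero-point energy comes off the barrier; of the gap of 5.1 kcal/mol that the modes above 2,500 cm-1 put between the two zero-point steps, all other modes together close 3.6 kcal/mol again.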